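Start with what is drawn, `CC(C)[C:2]1=[C:9](Cl)[C:3](=[O:8])[C:5](=[O:7])[O:6]1` and `CC(=O)O[C:2]1=[C:9](Cl)[C:3](=[O:8])[C:5](=[O:7])[O:6]1`: each is a five-membered ring carrying a chlorine and two carbonyl oxygens. Read with the labels, the ring runs O6, C2, C9, C3, C5 and back to O6. The chlorine stands on C9, O8 on C3 and O7 on C5. The two molecules differ in one place, the group on C2: isopropyl in one, acetoxy in the other. O6-C5 breaks and C5-C3 breaks, and C5 leaves with O7 as carbon monoxide. C2 is bonded directly to O6, an end of O6-C5, and C9 separates it from C3, an end of C5-C3. So the changed group sits next to a bond that breaks, and on no bond that breaks itself.

What has to be known before anything is claimed? Does the change on C2 reach the barrier at all, and by how much? Does it reach O6-C5, one atom away, or C5-C3, on the other side of C9? Does it reach the charge on C5?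

An energy needs its terms: energies are given in electronic energy at ωB97M-V/def2-TZVP//B3LYP-D3(BJ)/def2-SVP in the gas phase, unless something else is named, and a barrier is counted from the reactant at its lowest located minimum. In the calculation, from the isopropyl member to the acetoxy member the barrier in electronic energy above the reactant at its lowest located minimum at ωB97M-V/def2-TZVP//B3LYP-D3(BJ)/def2-SVP in the gas phase goes down by 8.6 kcal/mol, from 31.0 kcal/mol to 22.4 kcal/mol. That number alone leaves the transition states unread. The bonds come one at a time, and for those the terms are these: by bond order is meant the Wiberg bond order in the IAO basis, by charge the IAO charge, at B3LYP-D3(BJ)/def2-SVP.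

Begin with the bond beside the change. The optimised structures have O6-C5 at 2.16 Å and C5-C3 at 2.16 Å at the transition state of the isopropyl member, against O6-C5 at 2.18 Å and C5-C3 at 2.02 Å at the transition state of the acetoxy member. Is O6 or its bond to C5 any different between the two? The two members are about the same in the O6-C5 distance and the charge on O6, all at the transition state. Then C5-C3, beyond C9: how long is it in each member? C5-C3 at the transition state of the acetoxy member, 2.02 Å, is shorter than that bond at the transition state of the isopropyl member, 2.16 Å. For the acetoxy member, which of its two breaking bonds has come further? O6-C5 is further along than C5-C3 at the transition state of the acetoxy member. Where on the path do the saddle points stand? The transition state is late in both members.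

What about the end of the step, once carbon monoxide has gone? In the calculation, the reaction energy in electronic energy between the separate, relaxed molecules of the two sides at ωB97M-V/def2-TZVP//B3LYP-D3(BJ)/def2-SVP in the gas phase for the isopropyl member, 19.0 kcal/mol, is higher than that for the acetoxy member, 8.8 kcal/mol. How much of the barrier comparison hangs on the energy method? A second count comes from the level of the geometries, where the barrier in electronic energy above the reactant at its lowest located minimum at B3LYP-D3(BJ)/def2-SVP in the gas phase for the acetoxy member, 22.8 kcal/mol, is lower than that for the isopropyl member, 30.7 kcal/mol.

That leaves the charges at the two ends of C5-C3. The charge on C3 at the transition state of the isopropyl member, 0.43 e, is more positive than that at the transition state of the acetoxy member, 0.40 e. On the atom that departs, the charge on C5 at the transition state of the acetoxy member, 0.31 e, is more positive than that at the transition state of the isopropyl member, 0.25 e. Does the charge on C5 go along with the barrier here?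

In this pair the lower barrier in electronic energy above the reactant at its lowest located minimum at ωB97M-V/def2-TZVP//B3LYP-D3(BJ)/def2-SVP in the gas phase goes with the more positive charge on C5 at the transition state.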